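How high is the barrier to turning one ring against the other in each of the molecules below, and how do the barriers rank? The step, each time, is a turn about the bond linking two aromatic rings, through the plane. The labels in each drawing mark the atoms cited in this answer, and each axis is named by the ring carbons at its ends. The neural network potential OrbMol v2 yielded energies and coordinates.

Case A, `c1c([cH:6][c:2]([c:5](c1)[CH3:7])-[c:4]1[cH:1]c2c([n:3]1C)ccc(CCC(O)=O)c2)C`, links a benzene ring at C2 to an indole at C4 through the single bond C2-C4. The benzene ring carries a further methyl group away from the axis, and the benzene half of the indole carries a propanoic acid chain. Of the four atoms beside the axis of case A, C6 bears a hydrogen, C5 bears a methyl group, C1 bears a hydrogen and N3 bears a methyl group. Going through the plane brings C5 of case A past C1 and C6 past N3.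

Case B, `[c:10]1(C)cc2c([cH:9][c:14]1-[c:12]1[cH:11]c(cc[c:13]1[CH3:15])-c1ccc(cc1)C(O)=O)C(C)(CCC2(C)C)C`, links a pair of benzene rings through the single bond C12-C14. The ring of C14 is fused to a saturated ring whose carbons beside the fusion each carry a pair of methyl groups, and the ring of C12 carries a carboxyphenyl group on the carbon next to C11. Of the four atoms beside the axis of case B, C11 bears a hydrogen, C13 bears a methyl group, C9 bears a hydrogen and C10 bears a methyl group. In the flat form of case B C13 lines up with C9, and C11 with C10.

Case C, `c1c(cc(Cl)cc1NC(=O)NCc1c[c:19]([CH3:21])[c:20]([cH:23]n1)-[c:24]1[c:18](C)nn([cH:17]1)C)Cl`, links a pyridine at C20 to a pyrazole at C24 through the single bond C20-C24. The pyrazole carries a methyl group on a ring nitrogen, and the pyridine carries, on the carbon beside its nitrogen, a methylene arm leading through a urea to a dichlorophenyl ring. Next to the axis of case C, C19 bears a methyl group, C23 bears a hydrogen, C18 bears a methyl group and C17 bears a hydrogen. Going through the plane brings C19 of case C past C17 and C23 past C18.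

The points along each path are named the first minimum, the transition state and the second minimum. The angle between the two ring planes of case A moves from about 65° through 0° in the transition state to about 60°. H7 sits on the methyl group of C5 and H1 on C1. Where C5 of case A passes C1, the nearest approach is H7···H1 at 1.99 Å. The twist about C12-C14 of case B is about 85° in the first minimum, 1° at the saddle point and about 90° in the second minimum. H15 sits on the methyl group of C13 and H9 on C9. At the saddle point, where C13 of case B meets C9, H15···H9 is down to 1.89 Å. At the saddle point the twist about C20-C24 of case C comes to 0°; it is about 50° in the first minimum and about 50° in the second minimum. H21 sits on the methyl group of C19 and H17 on C17. Where C19 of case C passes C17, the nearest approach is H21···H17 at 2.11 Å.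

Barriers count from the starting form, in gas-phase electronic energy. The energy profiles pass over a saddle point 10.3 kcal/mol above the start for case A and a saddle point 17.0 kcal/mol above the start for case B. The remaining profile passes over a saddle point 3.6 kcal/mol above the start for case C. A single starting conformer stands behind each barrier. The end minus the start of case A is 0.0 kcal/mol, too little to call one the lower. The potential imitates ωB97M-V in def2-TZVPD. End minus start of case B comes to 0.0 kcal/mol, and the two count as level. Each molecule has a single located transition state here, and more may exist. The end of case C lies at 0.0 kcal/mol against the start, which counts as level. From the lowest barrier to the highest the order is case C, case A, case B. The groups away from the axis also vary, from a propanoic acid chain to a carboxyphenyl group to a urea arm. These are different molecules, so a gap in barrier need not come from the axis alone.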